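`C[n:8]1[n:7][n:9][c:3](-c2ccccc2OC(F)(F)F)[n:5]1`

Look at the five-membered ring, class: four nitrogens and one carbon. A methyl group sits on N8. C3 carries a phenyl ring, and that phenyl ring has a trifluoromethoxy group on the position next to its link to C3. N5 and N9 flank C3, while N5 and N7 flank N8. Now the step: `C[n:8]1[n:7][n:9][c:3](-c2ccccc2OC(F)(F)F)[n:5]1>>C[N-:8][N+:5]#[C:3]c1ccccc1OC(F)(F)F.[N:7]#[N:9]`. The step drawn here, read from left to right, is a loss of dinitrogen from a 2,5-disubstituted tetrazole to a nitrile imine.

Which bonds go? Compare the two sides and you find that C3-N9 breaks and N8-N7 breaks. N7 and N9 leave as a molecule of dinitrogen. What remains? An open chain of C3, N5 and N8, with the methyl group on N8 and the substituted phenyl ring on C3. The formal charges stand on the drawing too: plus on N5, minus on N8.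

That leaves you three questions. How high is the barrier? From which point do you count it? And what happens to the number when the same geometries meet another level?

Let us fix the ground: what follows is electronic energy at ωB97M-V/def2-TZVP on geometries from B3LYP-D3(BJ)/def2-SVP in the gas phase wherever nothing else is named, with each barrier counted from the reactant at its lowest located minimum. How high, then? The calculation finds a barrier in electronic energy above the reactant at its lowest located minimum at ωB97M-V/def2-TZVP//B3LYP-D3(BJ)/def2-SVP in the gas phase that comes to 51.0 kcal/mol.

Now the starting point. You have one molecule on the left, and the path has a minimum at its reactant end. That minimum is a starting point of its own, and from it the climb comes out as a barrier in electronic energy above the minimum at the reactant end of the path at ωB97M-V/def2-TZVP//B3LYP-D3(BJ)/def2-SVP in the gas phase that comes to 51.1 kcal/mol.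

Next, keep the geometries and change the level. What does each level give? On the geometries optimised at B3LYP-D3(BJ)/def2-SVP, the saddle point's and those of the minima on both sides, the barrier in electronic energy above the reactant at its lowest located minimum in the gas phase comes to 42.9 kcal/mol at B3LYP-D3(BJ)/def2-SVP, 49.8 kcal/mol at M06-2X/6-311+G(d,p), 49.9 kcal/mol at M06-2X/def2-TZVP, 54.5 kcal/mol at ωB97X-D/def2-SVP and 51.0 kcal/mol at ωB97M-V/def2-TZVP.

And each shift against the geometry's own level? Take them one at a time. Going from B3LYP-D3(BJ)/def2-SVP to M06-2X/6-311+G(d,p)//B3LYP-D3(BJ)/def2-SVP, in electronic energy in the gas phase, raises the barrier, counted from the reactant at its lowest located minimum, by 6.9 kcal/mol. Then the next entry: going from B3LYP-D3(BJ)/def2-SVP to M06-2X/def2-TZVP//B3LYP-D3(BJ)/def2-SVP, in electronic energy in the gas phase, raises the barrier, counted from the reactant at its lowest located minimum, by 7.0 kcal/mol. The remaining one runs like this: going from B3LYP-D3(BJ)/def2-SVP to ωB97X-D/def2-SVP//B3LYP-D3(BJ)/def2-SVP, in electronic energy in the gas phase, raises the barrier, counted from the reactant at its lowest located minimum, by 11.6 kcal/mol.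

Where does the step lead? The path closes with a reaction energy of 24.7 kcal/mol in electronic energy between the minima at the two ends of the path at ωB97M-V/def2-TZVP//B3LYP-D3(BJ)/def2-SVP in the gas phase. The step also shows a reaction energy of 22.2 kcal/mol in electronic energy between the minima at the two ends of the path at B3LYP-D3(BJ)/def2-SVP in the gas phase.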